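The starting material `[CH2:4]=[CH:5][CH:8]=[C:3]=[O:6]` is an open chain of five heavy atoms. At one end sits the oxygen O6, doubly bonded to C3, and C3 is in turn doubly bonded to C8, so C3 carries two double bonds back to back. C8 bears one hydrogen and is singly bonded to C5, which belongs to a terminal vinyl group whose methylene end is C4. With labels the molecule reads `[O:6]=[C:3]=[CH:8][CH:5]=[CH2:4]`. The product `[O+:6]1=[C-:3][CH:8]=[CH:5][CH2:4]1` is a ring of five atoms as drawn, with a positive formal charge on O6 and a negative one on C3. To get there, the C4-O6 bond forms. In the drawing C8-C3 drops to a single bond, C8-C5 rises to a double bond and C5-C4 drops to a single bond.

What would one make of this from the structures alone? The forecaster reasoned that the oxygen would be a weak attacking partner that has to reach the end of the vinyl group. It reasoned that the ring product, with a carbene-like C3 next to oxygen, should be much less stable than the open chain. The forecaster concluded that the transition state should therefore look like the product, with the new bond already short. It expected a single closure with no intermediate, all the changes going on in one motion. The forecaster thought the height of the barrier would come from the cost of the unstable product plus the cost of bending the chain into a ring, and that delocalisation would give some of this back.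

Now to the computed path, followed from the open chain toward the ring. Two conventions come ahead of the numbers: barriers are counted from the minimum at the reactant end of the path; unless something else is named they are given in electronic energy, in the gas phase, at B3LYP-D3(BJ)/def2-SVP. Also, by bond order is meant the Wiberg bond order in the IAO basis. The thing to watch is the distance between the methylene carbon and the oxygen. Near the start, at 1% of the stretch of the path in which the bonds change the electronic energy at B3LYP-D3(BJ)/def2-SVP in the gas phase is 33.4 kcal/mol above the minimum at the reactant end of the path, with C4-O6 at 2.41 Å (bond order 0.09). Next comes the position of the top of the hill: the transition state comes at 53% of the stretch of the path in which the bonds change. On that position, the blind forecast that the transition state would be late does not hold: judged by how far the bond changes have come, the transition state is central. The place to look after the top is the ring end of the path, where at 98% of the stretch of the path in which the bonds change the electronic energy at B3LYP-D3(BJ)/def2-SVP in the gas phase is 43.1 kcal/mol above the minimum at the reactant end of the path, with C4-O6 at 1.55 Å (bond order 0.85). The blind forecast that the path would run in one stage holds: along the path the bonds change in one stage.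

That leaves the height of the climb. The calculation gives a 54.5 kcal/mol barrier in electronic energy above the minimum at the reactant end of the path at B3LYP-D3(BJ)/def2-SVP in the gas phase. A single-point energy on the same geometries yields a 58.4 kcal/mol barrier in electronic energy above the minimum at the reactant end of the path at ωB97M-V/def2-TZVP//B3LYP-D3(BJ)/def2-SVP in the gas phase. As to the height, the blind forecast of 42.0 kcal/mol for the barrier in electronic energy above the minimum at the reactant end of the path at B3LYP-D3(BJ)/def2-SVP in the gas phase came out 12.5 kcal/mol too low.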